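`C[c:6]1[n:10][n:11][cH:7][n:3][n:2]1.CC(=O)N[CH:4]=[CH2:9]>>CC(=O)N[C@@H:4]1[C@:6]2(C)[N:10]=[N:11][C@@H:7]([N:3]=[N:2]2)[CH2:9]1`

`C[c:6]1[n:10][n:11][cH:7][n:3][n:2]1.C[CH:4]=[CH2:9]>>C[C@:6]12[N:10]=[N:11][C@H:7]([N:3]=[N:2]1)[CH2:9][C@@H:4]2C`

As drawn, from left to right, either reaction is a Diels-Alder reaction of an azine with an alkene or allene.

Same in the acetamido member and the methyl member: the azine, a tetrazine, which is a six-membered ring of four nitrogens and two carbons. Ring carbon C6 carries a methyl group, ring carbon C7 a hydrogen. The alkene partner brings a C4-C9 double bond, and C9 is an unsubstituted methylene end. Two bonds form in both members, C6-C4 and C7-C9, and no bond breaks as drawn. C4-C9 drops to a single bond. N2-N3 rises to a double bond, and so does N10-N11. C6-N2, C6-N10, N3-C7 and N11-C7 each drop to a single bond. One group is changed, and it stands on C4, an atom that gains a bond. The acetamido member has the acetamido group there, joined to C4 through its nitrogen. The methyl member has a methyl group there, and its alkene is propene. The methyl group on C6 is a separate one, present in both members. Each product is bicyclic: C6 and C7 are the bridgeheads, linked by three two-atom bridges, N10-N11, N2-N3 and C4-C9. The changed group sits on the carbon bridge, on the carbon bonded to C6.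

The geometries come from B3LYP-D3(BJ)/def2-SVP for both kinds of energy, the harmonic frequencies from the same level; every barrier below is computed at B3LYP-D3(BJ)/def2-SVP in the gas phase; either member's barrier starts from the separated molecules; at 1.0 kcal/mol or less a gap counts as too close to call; a zero-point-corrected energy holds the electronic energy and the zero-point energy of the harmonic vibrations.

The barriers in electronic energy are 8.9 kcal/mol for the acetamido member and 9.7 kcal/mol for the methyl member: the two lie 0.8 kcal/mol apart, too close to call.

For the acetamido member the barrier in the zero-point-corrected energy is 10.7 kcal/mol, for the methyl member it is 12.0 kcal/mol: the acetamido member has the lower one, by 1.3 kcal/mol.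

The acetamido member's barrier moves by +1.8 kcal/mol from electronic energy to the zero-point-corrected energy, the methyl member's by +2.3 kcal/mol; the methyl member's barrier less the acetamido member's makes a gap of +0.8 kcal/mol before the change and of +1.3 kcal/mol after, a move of 0.5 kcal/mol.

Across 406 counted pairs of 314 reactions in this class, a single barrier moves by a median of 1.7 kcal/mol, the gap of a pair by a median of 0.2 kcal/mol, signs left aside; eight of ten gaps keep within 0.4 kcal/mol; the order that is called in electronic energy, in 254 pairs, stands in the zero-point-corrected energy in 242, is turned round in none and is too close to call in 12; this pair is one of those counted.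

Should a further pair of this class come up, what the gap is in electronic energy serves as the estimate in the zero-point-corrected energy, and 0.4 kcal/mol is what eight of ten keep within; a barrier by itself moves by 1.7 kcal/mol in the median, at least twice as far as a gap (0.2 kcal/mol); none of these numbers says how accurate the harmonic treatment is.

This pair's own move of the gap, 0.5 kcal/mol, lies beyond the 0.4 kcal/mol of eight in ten; the order of the two is too close to call in electronic energy and called in the zero-point-corrected energy, with the acetamido member the lower.

How often such an estimate holds was counted on some computed cases of the class; for further cases it may hold less often.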